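In `C[C:1](O)([C:2]#N)[C:3](N)=[O:7]`, C1 carries four groups: a methyl group, a hydroxyl group, the cyano group through C2 and the primary amide group through C3. C2 is triply bonded to nitrogen; C3 bears an amino group and is doubly bonded to O7, the amide oxygen. The step leads to the isomer `C/[C:1](O)=[C:3](/N)[O:7][C:2]#N`. The bonds that change in this step: a carbon-oxygen bond forms, a carbon-carbon bond breaks, a carbon-carbon single bond becomes a double bond and a carbon-oxygen double bond becomes a single bond; the members of its class, steps that start from one molecule, drawn from two public data sets and recomputed here, share this pattern. For the class it counts which bonds change and which of them share an atom, nothing else in the molecule; no member has more than 10 non-hydrogen atoms. The atoms concerned form a chain, C2, C1, C3, O7, with C1 and C3 in its interior and C2 and O7 at its ends. C1-C2 breaks, and the cyano group is lost from C1. The new bond C2-O7 forms between the two ends of the chain, and it places the cyano group on the amide oxygen. C1-C3, a single bond as drawn in the reactant, rises to a double bond, and C3-O7 drops to a single bond. At the saddle point these reacting atoms form a ring of four atoms. In the product C1 bears the methyl and hydroxyl groups on a new double bond to C3, and C3 bears the amino group and O7, which now carries the cyano group. In this class one molecule passes through the saddle point; its barriers here are measured from the minimum at the reactant end of the path, at B3LYP-D3(BJ)/def2-SVP, gas phase, on that level's own geometries and harmonic frequencies. To the electronic barrier is added the change in zero-point energy, the energy that a molecule's vibrations keep even at absolute zero. In electronic energy the barrier is 83.2 kcal/mol, with zero-point energy 81.6 kcal/mol: this step's correction comes to -1.6 kcal/mol. Counted over 244 of the class's steps, the correction has a median of -2.4 kcal/mol; the middle four fifths reach from -3.3 kcal/mol to -1.3 kcal/mol; the step told here lies inside that range. With only the electronic barrier of a further step in hand: take off 2.4 kcal/mol, keep 1.1 kcal/mol as margin; at least four of five counted steps lay inside. Here: 83.2 kcal/mol less 2.4 kcal/mol leaves 80.8 kcal/mol, against 81.6 kcal/mol computed: 0.8 kcal/mol apart, inside the margin.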